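`[CH3:5][OH:1].CCOC(C)(C)[CH:4]=[O:3]`

A hydroxyl group sits on C5 and a carbonyl group on C4 in the reaction as drawn: `[CH3:5][OH:1].CCOC(C)(C)[CH:4]=[O:3]>>[CH2:5]=[O:1].CCOC(C)(C)[CH2:4][OH:3]`. As drawn, from left to right, this step is an uncatalysed transfer of two hydrogens from an alcohol to a carbonyl group.

What does the alcohol bring to the reacting atoms? It is methanol, `[CH3:5][OH:1]`. C5 bears three hydrogens, H5 among them, and is singly bonded to O1, and O1 bears H1. No other group stands on either atom.

And the carbonyl partner? It is an aldehyde, `CCOC(C)(C)[CH:4]=[O:3]`. C4 is doubly bonded to O3 and bears one hydrogen of its own. Its other neighbour is a carbon with no hydrogen on it: that carbon bears two methyl groups and an ethoxy group. The ethoxy oxygen lies two bonds from C4.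

Which bonds must break? Two, both to hydrogen: H5-C5 on the carbon of methanol and O1-H1 on its oxygen.

Where do those hydrogens go? H5 goes to the carbonyl carbon, where H5-C4 forms, and H1 goes to the carbonyl oxygen, where H1-O3 forms. Each hydrogen passes between two atoms of one element: H5 from carbon to carbon, H1 from oxygen to oxygen.

What becomes of the two carbon-oxygen bonds? C5-O1 rises to a double bond, and C4-O3 drops to a single bond.

What is new in the products? Methanol has become formaldehyde, `[CH2:5]=[O:1]`, whose C5 now bears two hydrogens. The aldehyde has become an alcohol, `CCOC(C)(C)[CH2:4][OH:3]`: C4 now bears two hydrogens, and O3 bears the former H1 as a new hydroxyl group.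

Gas phase, electronic energies, barriers from the separated molecules; the geometries come from B3LYP-D3(BJ)/def2-SVP.

The barrier of this step: 19.5 kcal/mol at B3LYP-D3(BJ)/def2-SVP; 28.8 kcal/mol at ωB97M-V/def2-TZVP; the move, +9.3 kcal/mol. For that change the class's median is +9.0 kcal/mol over 51 steps computed alike; eight of ten lie between +8.6 kcal/mol and +10.0 kcal/mol; this step lies inside that span. For a next step of this class computed alike: add the class's median to the barrier at B3LYP-D3(BJ)/def2-SVP and allow for 1.0 kcal/mol: in eight of ten or more of these steps the sum lay that near the barrier at ωB97M-V/def2-TZVP. For this step the sum is 28.5 kcal/mol and the barrier at ωB97M-V/def2-TZVP 28.8 kcal/mol: 0.3 kcal/mol apart, within the allowance; taken as it is, the barrier at B3LYP-D3(BJ)/def2-SVP misses that at ωB97M-V/def2-TZVP by 9.3 kcal/mol; this step is itself among the 51 steps counted.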